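The one bond to be made in `Fc1c(F)c(F)c([C:7]([CH:6]=[CH2:1])=[N+:2]=[N-:3])c(F)c1F>>Fc1c(F)c(F)c([C:7]2=[CH:6][CH2:1][N:3]=[N:2]2)c(F)c1F` is C1-N3, and the drawing shows no bond between the reacting atoms broken outright. The step drawn here, read from left to right, is a 1,5-electrocyclisation of a vinyldiazo compound to a 3H-pyrazole.

The reactant holds an open chain of five atoms, running C1, C6, C7, N2, N3. C1 is the methylene end of the vinyl group and carries two hydrogens. C6 is the inner vinyl carbon, joined to C1 by a double bond and to C7 by a single bond, and it carries one hydrogen. C7 is the diazo carbon: it bears the vinyl group, the aryl ring and N2, and it has no hydrogen. N2 stands in the middle of the diazo unit and carries the formal positive charge; N3 is the terminal nitrogen and carries the formal negative charge. The aryl ring on C7 is a benzene ring with fluorine on each of its five remaining carbons, two of them next to the carbon bonded to C7. That ring takes no part in the bond changes as drawn. The two ends of the chain, C1 and N3, are the atoms that join. C1-N3 closes. C6-C7 rises to a double bond, and C1-C6 and C7-N2 each drop to a single bond. The product has a new five-membered ring of C7, C6, C1, N3 and N2, with no formal charge on any atom and a nitrogen-nitrogen double bond; C1 is now a methylene group bonded to N3, and C7 bears the aryl ring.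

The geometries come from B3LYP-D3(BJ)/def2-SVP; the barriers, electronic energies in the gas phase, count from the reactant at its lowest located minimum. This step's barrier is 23.7 kcal/mol at B3LYP-D3(BJ)/def2-SVP and 23.6 kcal/mol at B3LYP-D3(BJ)/def2-TZVP: it moves by -0.1 kcal/mol. Of its class 54 steps are computed alike: for them that move has a median of 0.0 kcal/mol, and eight of ten lie between -0.8 kcal/mol and +0.2 kcal/mol: this step lies inside that span. The class's median move, 0.0 kcal/mol, is small: what counts on a next step of this class computed alike is the allowance: the barrier at B3LYP-D3(BJ)/def2-SVP with the median added came within 0.8 kcal/mol of the barrier at B3LYP-D3(BJ)/def2-TZVP in eight of ten or more of these steps. Held against this step: the sum, 23.7 kcal/mol, lies 0.1 kcal/mol from the barrier at B3LYP-D3(BJ)/def2-TZVP, 23.6 kcal/mol: inside the allowance.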